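The forecaster had the structures in front of it, the bonds that change, the level, the medium and the question. It had no number from the calculation. I start where it started, with the drawing: `C/[C:7](=[CH:2]/[C:4](C1CC1)=[O:1])[O:5][SiH:9](C)C>>C[C:7](/[CH:2]=[C:4](/C1CC1)[O:1][SiH:9](C)C)=[O:5]`

I read the left side. C7 carries a methyl group and C4 carries the cyclopropyl ring. C2 sits between them with its one hydrogen. C7 is double bonded to C2, C4 is double bonded to O1, and O5 joins C7 to Si9. Silicon bears two methyl groups and one hydrogen.

Now the right side. Si9 stands on O1. O1-Si9 forms and O5-Si9 breaks. That settles the silicon. The chain has to answer. C4-C2 rises to a double bond and C7-O5 rises to a double bond. O1-C4 drops to a single bond and C2-C7 drops to a single bond.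

As drawn, from left to right, this step is a 1,5-shift of a silyl group between the two oxygens of a silyl enol ether of a 1,3-dicarbonyl compound.

So much for the drawing. Now the reasoning built on it. The forecaster pictured a hypervalent-like silicon bound to both oxygens at the transition state. The forecaster reasoned that silicon would accept an extra ligand readily. It reasoned that the hydrogen on Si9 would make silicon more accessible to O1. That should keep the barrier down. The forecaster judged that cyclopropyl on C4 would act as a mild donor. It reasoned that this group would stabilize a carbonyl and an enol ether about equally. The transition state should then be central, with silicon about midway between the two oxygens. Both silicon-oxygen distances should be stretched well beyond a normal single bond. The forecaster expected O1-Si9 to be marginally longer than O5-Si9.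

That is the forecast. I leave it there and take up the calculation, one question at a time.

Is there a real saddle point between the two ends? The optimised structure has a single imaginary frequency of 127i cm-1. What moves in that mode? Of the stretching of the two forming and breaking bonds in the imaginary mode, O1-Si9 makes up 50%. The other bond supplies its own figure: of the stretching of the two forming and breaking bonds in the imaginary mode, O5-Si9 makes up 50%.

Next, the distances. I want the two ends of the path in hand, so that the stretch has a reference. The path opens with O5-Si9 at 1.72 Å at the reactant end of the path. It ends with O1-Si9 at 1.72 Å at the product end of the path.

Now the middle, one bond at a time. The saddle point has O1-Si9 at 1.93 Å at the transition state. The forecast of 1.97 Å for O1-Si9 was 0.04 Å too long, which counts as a hit.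

The other bond to silicon is next. The same structure has O5-Si9 at 1.91 Å. The forecast of 1.93 Å for O5-Si9 was 0.02 Å too long, which counts as a hit.

Now the energy. Barriers are counted from the reactant at its lowest located minimum; unless something else is named they are given in electronic energy, in the gas phase, at ωB97M-V/def2-TZVP//B3LYP-D3(BJ)/def2-SVP.

I take the two ends of the step before the climb. The calculation has a reaction energy of 0.6 kcal/mol in electronic energy between the separate, relaxed molecules of the two sides at ωB97M-V/def2-TZVP//B3LYP-D3(BJ)/def2-SVP in the gas phase.

Then the climb itself. It comes out as a 6.2 kcal/mol barrier in electronic energy above the reactant at its lowest located minimum at ωB97M-V/def2-TZVP//B3LYP-D3(BJ)/def2-SVP in the gas phase. The blind forecast of 20.0 kcal/mol for the barrier in electronic energy above the reactant at its lowest located minimum at ωB97M-V/def2-TZVP//B3LYP-D3(BJ)/def2-SVP in the gas phase was 13.8 kcal/mol too high.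

What remains is the look of the transition state. I need charges and bond orders for that. The charges are IAO charges and the bond orders are of Wiberg's kind, in the IAO basis, at B3LYP-D3(BJ)/def2-SVP.

I begin with the oxygen that silicon leaves. Its two values are O5 with a charge of -0.54 e at the reactant end of the path and O5 with a charge of -0.48 e at the transition state. The oxygen that receives silicon comes next, with O1 with a charge of -0.48 e at the reactant end of the path and O1 with a charge of -0.48 e at the transition state. Silicon itself shows Si9 with a charge of 1.16 e at the reactant end of the path and Si9 with a charge of 1.13 e at the transition state.

Now the bonds. For the two bonds to silicon, the calculation has O1-Si9 with a bond order of 0.45 and O5-Si9 with a bond order of 0.47. I move along the chain. One side of it shows O1-C4 with a bond order of 1.39 and C4-C2 with a bond order of 1.32. The other side shows C2-C7 with a bond order of 1.38 and C7-O5 with a bond order of 1.38.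

How far has each bond to silicon come? O1-Si9 stands at 61% of its change in bond order, and O5-Si9 stands at 36% of its change in bond order. On average the two forming and breaking bonds stand at 49% of their change in bond order, with a synchronicity of 0.74 at the transition state.

The blind forecast that the transition state would be central holds: the transition state is central.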